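Start with what sits around the reacting atoms. The two reactions are `Cl[C:2]1=[CH:6]C[CH:5]=[CH:9]1.CCC[CH:8]=[O:4]>>CCC[C@@H:8]1[C@@H:6]2C[C@@H:5]([CH:9]=[C:2]2Cl)[O:4]1` and `Cl[C:2]1=[CH:6]C[CH:5]=[CH:9]1.COC(OC)[CH:8]=[O:4]>>COC(OC)[C@@H:8]1[C@@H:6]2C[C@@H:5]([CH:9]=[C:2]2Cl)[O:4]1`. Both use the same diene, `Cl[C:2]1=[CH:6]C[CH:5]=[CH:9]1`, with chlorine on C2, the inner carbon next to C6. The ends of the diene, C6 and C5, are joined through the ring methylene. The aldehyde brings C8 and O4, and two bonds form: C6-C8 and C5-O4. The propyl product is `CCC[C@H:8]1[O:4][C@@H:5]2[CH:9]=[C:2](Cl)[C@H:6]1C2`. Across the step, C8-O4 drops to a single bond, C6-C2 and C9-C5 each drop to a single bond, and C2-C9 rises to a double bond. One thing differs between the two reactions: the group on C8, an atom that gains a bond. In the aldehyde `CCC[CH:8]=[O:4]` that group is propyl. In the aldehyde `COC([CH:8]=[O:4])OC` it is dimethoxymethyl, with two oxygens on the carbon attached to C8.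

From these structures the forecaster reasoned that the diene would feed electrons into the empty orbital of the aldehyde. It reasoned that anything making C8 a stronger acceptor should bring the barrier down. A propyl chain was thought to donate mildly and to make C8 a weaker acceptor. The forecaster expected the two oxygens of the dimethoxymethyl group to pull density away from C8. It expected the dimethoxymethyl member to have the lower barrier, and it judged how wide the gap should be.

Here the level is ωB97M-V/def2-TZVP//B3LYP-D3(BJ)/def2-SVP in the gas phase, energies are told in electronic energy and a barrier is measured from the separated molecules, save where something else is named. The members are compared by their exo transition states, and the endo ones are left out. On the order of the two barriers, the blind forecast that the dimethoxymethyl member would have the lower barrier holds: the barrier in electronic energy above the separated molecules at ωB97M-V/def2-TZVP//B3LYP-D3(BJ)/def2-SVP in the gas phase for the dimethoxymethyl member, 16.5 kcal/mol, is lower than that for the propyl member, 21.6 kcal/mol. The blind forecast of 2.5 kcal/mol for the gap by which the dimethoxymethyl member would lie below the other, both barriers taken in electronic energy above the separated molecules at ωB97M-V/def2-TZVP//B3LYP-D3(BJ)/def2-SVP in the gas phase, came out 2.6 kcal/mol too small. In the calculation, the barrier in electronic energy above the separated molecules at ωB97M-V/def2-TZVP//B3LYP-D3(BJ)/def2-SVP in the gas phase of the dimethoxymethyl member lies 5.1 kcal/mol below that of the propyl member. The barrier in electronic energy above the separated molecules at B3LYP-D3(BJ)/def2-SVP in the gas phase for the propyl member, 17.5 kcal/mol, is higher than that for the dimethoxymethyl member, 12.4 kcal/mol.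

Now to the two transition states, one bond at a time. The group stands on C8. The bond to ask about next is C6-C8, with C5-O4 beside it. For how far each has come, bond orders are Wiberg bond orders in the IAO basis, at B3LYP-D3(BJ)/def2-SVP. The optimised structures have lengths of 1.94 Å for C6-C8 and 2.13 Å for C5-O4 at the transition state of the propyl member, beside lengths of 1.92 Å for C6-C8 and 2.19 Å for C5-O4 at the transition state of the dimethoxymethyl member. C6-C8 is further along than C5-O4 at the transition state of the propyl member, and at the transition state of the dimethoxymethyl member, C6-C8 is further along than C5-O4. The two members are about the same in the C6-C8 distance, the mean share of their change in bond order that the two forming bonds have made and the synchronicity, all at the transition state. For where the step ends, the reaction energy in electronic energy between the separate, relaxed molecules of the two sides at ωB97M-V/def2-TZVP//B3LYP-D3(BJ)/def2-SVP in the gas phase for the propyl member, -11.6 kcal/mol, is higher than that for the dimethoxymethyl member, -15.9 kcal/mol. On the position of the saddle point along the path, the transition state is central in both members.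

That leaves C5-O4, the bond that O4 makes to the other end of the diene. C5-O4 at the transition state of the dimethoxymethyl member, 2.19 Å, is longer than that bond at the transition state of the propyl member, 2.13 Å. And the C5-O4 distance beside the barrier?

In this pair the lower barrier in electronic energy above the separated molecules at ωB97M-V/def2-TZVP//B3LYP-D3(BJ)/def2-SVP in the gas phase goes with the longer C5-O4 distance at the transition state.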